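Let us write down what has to happen in `COC(=O)[C@@H:7]([CH3:2])[S@:3](C)=[O:6]>>COC(=O)[CH:7]=[CH2:2].C[S:3][OH:6]`. H2-O6 forms, H2-C2 breaks, C7-S3 breaks, and the drawn product shows that C2-C7 rises to a double bond and S3-O6 drops to a single bond. H2 sits on the methyl carbon C2. C2 is bonded to C7, and C7 carries both the ester group and the sulfur S3. S3 in turn bears a methyl group and the oxygen O6. The hydrogen therefore has to travel from carbon to the sulfinyl oxygen while sulfur departs from the neighbouring carbon, and we end with `C=CC(=O)OC` and `CSO`.

Two questions go on the board. Where is the hydrogen at the saddle point, between its old partner and its new one? And how much of the bond to sulfur is still there?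

We begin with the geometry. The optimised saddle point, with the ester carbonyl s-cis to the forming C2-C7 double bond, has lengths of 1.30 Å for H2-O6 and 1.31 Å for H2-C2 and 2.52 Å for C7-S3 at the transition state. For reference, we start from an H2-C2 distance of 1.10 Å at the reactant end of the path and a C7-S3 distance of 1.91 Å.

Distances alone leave the second question open, and we turn to bond orders; by bond order is meant the Wiberg bond order in the IAO basis, by charge the IAO charge, at B3LYP-D3(BJ)/def2-SVP. For the hydrogen, the calculation finds H2-C2 with a bond order of 0.49 at the transition state and H2-O6 with a bond order of 0.39. As for their timing, along the path H2-C2 and H2-O6 change together. For the sulfur, C7-S3 stands at 59% of its change in bond order at the transition state. The carbon pair shows C2-C7 with a bond order of 1.36.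

Where does all this place the saddle point between the two ends? Computed over the set, on average the three forming and breaking bonds stand at 52% of their change in bond order, and this is a central transition state.

Does the sulfinyl group keep its charge separation on the way? We find S3 with a charge of 1.03 e at the reactant end of the path and O6 with a charge of -0.86 e. At the saddle point we find S3 with a charge of 0.65 e at the transition state and O6 with a charge of -0.67 e.

Now, how high is the climb? A word on bookkeeping: barriers are counted from the minimum at the reactant end of the path; unless something else is named they are given in electronic energy, in the gas phase, at M06-2X/def2-TZVP//B3LYP-D3(BJ)/def2-SVP. The elimination comes out with a barrier of 31.0 kcal/mol in electronic energy above the minimum at the reactant end of the path at M06-2X/def2-TZVP//B3LYP-D3(BJ)/def2-SVP in the gas phase. And where does it end? The two fragments lie at a reaction energy in electronic energy between the minima at the two ends of the path at M06-2X/def2-TZVP//B3LYP-D3(BJ)/def2-SVP in the gas phase that comes to 10.0 kcal/mol.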